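`N#CC[N:3]=[N+:2]=[N-:7].CC(C)C[C:6]#[CH:1]`

Two new bonds have to be made, N3-C1 and N7-C6, and none is drawn as breaking: `N#CC[N:3]=[N+:2]=[N-:7].CC(C)C[C:6]#[CH:1]>>CC(C)C[c:6]1[n:7][n:2][n:3](CC#N)[cH:1]1`. As drawn, from left to right, this step is a 1,3-dipolar cycloaddition of an azide to an alkyne.

Start with what sits on the page. The azide `N#CC[N:3]=[N+:2]=[N-:7]` is a chain of three nitrogens: N3, N2 and N7. N3 is the end that carries the methylene with the cyano group on it, N2 is the middle atom with the formal plus charge, and N7 is the bare end with the formal minus charge. The alkyne `[CH:1]#[C:6]CC(C)C` has its triple bond between C1 and C6. C1 is the end carbon and bears a hydrogen; C6 carries the branched alkyl chain.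

Now the other side. The product `CC(C)C[c:6]1[cH:1][n:3](CC#N)[n:2][n:7]1` is a five-membered ring of three nitrogens and two carbons. Read round the ring, the atoms run N3, N2, N7, C6, C1 and back to N3. The two ends of the azide are tied to the two ends of the alkyne, so the nitrogen chain and the carbon pair both end up inside the ring. N3 keeps its side chain with the cyano group, C6 keeps its branched chain, and the ring hydrogen stands on C1. The drawing touches nothing else in either molecule.

What I want from the calculation is where the top of the path lies, how high it is, and how far the new bonds have come there.

Unless something else is named, an energy here is an electronic energy at B3LYP-D3(BJ)/def2-SVP in the gas phase and a barrier is counted from the complex of the two partners. By bond order is meant the Wiberg bond order in the IAO basis. The path runs in one stage.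

The pairs to watch are N3 with C1 and N7 with C6: the point at 4% of the stretch of the path in which the bonds change has an electronic energy at B3LYP-D3(BJ)/def2-SVP in the gas phase of 16.0 kcal/mol above the complex of the two partners, with 2.46 Å for N3-C1 (bond order 0.08), 2.50 Å for N7-C6 (0.08).

Where does the transition state lie? The transition state is reached at 30% of the stretch of the path in which the bonds change.

How high is the climb to it? The calculation finds a barrier of 21.0 kcal/mol in electronic energy above the complex of the two partners at B3LYP-D3(BJ)/def2-SVP in the gas phase. Beside it stands a barrier of 25.1 kcal/mol in electronic energy above the complex of the two partners at ωB97M-V/def2-TZVP//B3LYP-D3(BJ)/def2-SVP in the gas phase.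

How far have the two forming bonds come at that top? At the transition state the two forming bonds stand, on average, at 22% of their change in bond order; under 40% counts as early and over 60% as late, so it is early; the per cent of the stretch measures something else, the place on the way.

For the atoms themselves, look again at N3-C1 and N7-C6: the point at 30% of the stretch of the path in which the bonds change has an electronic energy at B3LYP-D3(BJ)/def2-SVP in the gas phase of 21.0 kcal/mol above the complex of the two partners, with 2.21 Å for N3-C1 (bond order 0.27), 2.17 Å for N7-C6 (0.29).

From the point at 30% of that stretch the energy has 87.4 kcal/mol yet to fall to the minimum at the product end of the path. The step has a reaction energy of -66.4 kcal/mol in electronic energy between the minima at the two ends of the path at B3LYP-D3(BJ)/def2-SVP in the gas phase.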